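Look first at what sits on the reacting atoms in `CC/[CH:8]=[N+:1](/C)[O-:5].C/[CH:3]=[CH:2]/C>>CC[C@@H:8]1[N:1](C)[O:5][C@@H:2](C)[C@@H:3]1C`: C8 carries an ethyl group and one hydrogen, N1 carries a methyl group, and C3 and C2 carry one methyl group each. Two bonds must form, C8-C3 and O5-C2. C8-N1 drops to a single bond, and C3-C2 drops to a single bond. The product closes a ring of five atoms: C8, N1, O5, C2 and C3.

The step drawn here, read from left to right, is a 1,3-dipolar cycloaddition of a nitrone to an alkene.

What could be said of the height before any calculation? The forecaster reasoned that the barrier would depend mainly on the distortion needed to bend the dipole and twist the alkene. It expected orbital interaction to offset part of that cost. It also expected the substituents on the alkene and on C8 to push the barrier up. And the energy of the whole step? The forecaster reasoned that the carbon-nitrogen and carbon-carbon double bonds would be traded for two new single bonds. It expected an exothermic step tempered by the cost of the new ring.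

The terms come first: energies are given in electronic energy at ωB97M-V/def2-TZVP//B3LYP-D3(BJ)/def2-SVP in the gas phase and a barrier is counted from the separated molecules, unless something else is named. How high is the climb, then? The calculation finds a barrier of 19.7 kcal/mol in electronic energy above the separated molecules at ωB97M-V/def2-TZVP//B3LYP-D3(BJ)/def2-SVP in the gas phase. The blind forecast of 23.0 kcal/mol for the barrier in electronic energy above the separated molecules at ωB97M-V/def2-TZVP//B3LYP-D3(BJ)/def2-SVP in the gas phase turned out 3.3 kcal/mol too high.

Is the bare electronic energy enough? Zero-point energy is the vibrational energy that a molecule keeps even at absolute zero. With that term included, the saddle point stands at a barrier of 21.4 kcal/mol in electronic energy with zero-point energy above the separated molecules at ωB97M-V/def2-TZVP//B3LYP-D3(BJ)/def2-SVP in the gas phase. Enthalpy in its turn yields a barrier of 20.5 kcal/mol in enthalpy above the separated molecules at ωB97M-V/def2-TZVP//B3LYP-D3(BJ)/def2-SVP in the gas phase. Passing to free energy brings a barrier of 34.1 kcal/mol in free energy (harmonic, 1 atm) above the separated molecules at ωB97M-V/def2-TZVP//B3LYP-D3(BJ)/def2-SVP in the gas phase. A second treatment of the low modes yields a barrier of 34.5 kcal/mol in free energy (low modes after Grimme, 1 atm) above the separated molecules at ωB97M-V/def2-TZVP//B3LYP-D3(BJ)/def2-SVP in the gas phase. And the standard state? Changing it brings a barrier of 32.2 kcal/mol in free energy (harmonic, 1 M) above the separated molecules at ωB97M-V/def2-TZVP//B3LYP-D3(BJ)/def2-SVP in the gas phase. Changing both choices brings a barrier of 32.6 kcal/mol in free energy (low modes after Grimme, 1 M) above the separated molecules at ωB97M-V/def2-TZVP//B3LYP-D3(BJ)/def2-SVP in the gas phase.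

Where should the count begin? The two partners also form a complex, a minimum of its own at the reactant end of the path. The saddle point then stands at a barrier of 24.7 kcal/mol in electronic energy above the complex of the two partners at ωB97M-V/def2-TZVP//B3LYP-D3(BJ)/def2-SVP in the gas phase. The free-energy count from the same minimum comes out as a barrier of 29.2 kcal/mol in free energy (harmonic, 1 atm) above the complex of the two partners at ωB97M-V/def2-TZVP//B3LYP-D3(BJ)/def2-SVP in the gas phase.

Where does the step lead?

The step has a -32.8 kcal/mol reaction energy in electronic energy between the separate, relaxed molecules of the two sides at ωB97M-V/def2-TZVP//B3LYP-D3(BJ)/def2-SVP in the gas phase. The blind forecast of -25.0 kcal/mol for the reaction energy in electronic energy between the separate, relaxed molecules of the two sides at ωB97M-V/def2-TZVP//B3LYP-D3(BJ)/def2-SVP in the gas phase turned out 7.8 kcal/mol too high. The path shows a -26.5 kcal/mol reaction energy in electronic energy between the minima at the two ends of the path at ωB97M-V/def2-TZVP//B3LYP-D3(BJ)/def2-SVP in the gas phase. The same path has a -21.0 kcal/mol reaction energy in electronic energy between the minima at the two ends of the path at B3LYP-D3(BJ)/def2-SVP in the gas phase.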